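`FC(F)(F)c1cccc([N:2]=[N+:5]=[N-:9])c1.C[C:3]#[CH:7]`

We begin with the ring of five atoms in which the bonds change: N2, N5 and N9 from the azide chain, C3 and C7 from the alkyne. Let us put the whole reaction on the board: `FC(F)(F)c1cccc([N:2]=[N+:5]=[N-:9])c1.C[C:3]#[CH:7]>>C[c:3]1[n:2](-c2cccc(C(F)(F)F)c2)[n:5][n:9][cH:7]1`. As drawn, from left to right, this step is a 1,3-dipolar cycloaddition of an azide to an alkyne.

Now we read the drawing atom by atom. N2 is the nitrogen of the chain joined to the aryl ring, and that ring carries the trifluoromethyl group. N5 is the middle nitrogen, with the formal positive charge, and N9 is the terminal nitrogen, with the formal negative charge. On the other partner, C3 bears the methyl group and C7 bears a hydrogen, and a triple bond joins these two carbons. The drawn product holds a five-membered ring with three nitrogens in a row and two carbons. Counting around it from N2, we meet N5, then N9, then C7, then C3, and C3 is joined to N2 again. The aryl ring, the methyl group and the hydrogen on C7 all stand outside that ring.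

Two bonds form, N2-C3 and N9-C7. The drawing pairs N2 with the carbon that bears the methyl group, and N9 with the carbon that bears the hydrogen. C3-C7 is a triple bond in the alkyne and a ring bond in the product, while N2-N5 and N5-N9 link the chain on the left and the ring on the right.

We fix our terms before any number comes in. For the bonds, the bond orders are of Wiberg's kind, in the IAO basis and the charges are IAO charges. For the energies, unless something else is named, barriers are counted from the complex of the two partners and given in electronic energy, in the gas phase, at B3LYP-D3(BJ)/def2-SVP. Along the path the bonds change in one stage.

Our eyes go to the gaps N2-C3 and N9-C7. In the calculation, at 1% of the stretch of the path in which the bonds change, the electronic energy at B3LYP-D3(BJ)/def2-SVP in the gas phase is 13.2 kcal/mol above the complex of the two partners, with N2-C3 at 2.55 Å (bond order 0.06), N9-C7 at 2.45 Å (0.08).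

How high is the pass? The calculation arrives at a barrier that comes to 20.2 kcal/mol above the complex of the two partners, in electronic energy at B3LYP-D3(BJ)/def2-SVP in the gas phase. Beside it stands a barrier that comes to 24.8 kcal/mol above the complex of the two partners, in electronic energy at ωB97M-V/def2-TZVP//B3LYP-D3(BJ)/def2-SVP in the gas phase.

Where on the path does the transition state lie? The transition state comes at 29% of the stretch of the path in which the bonds change.

How far have the bond changes come at the transition state? Judged by how far the bond changes have come at the transition state, 22% on average (under 40% early, over 60% late), the transition state is early; the per cent of the stretch says where it lies on the way, which is another measure.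

Then we return to N2-C3 and N9-C7. On the computed path, at 96% of the stretch of the path in which the bonds change, the electronic energy at B3LYP-D3(BJ)/def2-SVP in the gas phase is 48.1 kcal/mol below the complex of the two partners, with N2-C3 at 1.52 Å (bond order 1.10), N9-C7 at 1.38 Å (1.27). From the point at 96% of that stretch the energy has 15.0 kcal/mol yet to fall to the minimum at the product end of the path. The path as a whole has a reaction energy of -63.1 kcal/mol between the minima at the two ends of the path, in electronic energy at B3LYP-D3(BJ)/def2-SVP in the gas phase.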